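Question: which bonds change, between which labelled atoms, when `C=[C:6]1[O:4][C:8](=O)[C@:5]1(C)c1ccccn1>>C=[C:6]=[O:4].C[C:5](c1ccccn1)=[C:8]=O` is read from left to right, and what does each molecule become?

The step drawn here, read from left to right, is a [2+2] cycloreversion of a 4-alkylidene beta-lactone to two ketenes.

Answer: two bonds break, C5-C6 and C8-O4, and none has to be made between atoms that were apart. The reactant `C=[C:6]1[O:4][C:8](=O)[C@:5]1(C)c1ccccn1` is a lactone with a four-membered ring of C5, C6, O4 and C8. O4 is the ring oxygen, joined to C6 and to C8. C8 carries the carbonyl oxygen of the lactone, and C6 carries an exocyclic methylene group. C5 is a stereocentre: beyond its ring partners C6 and C8, it bears a methyl group and a pyridine ring, attached through the carbon next to the pyridine nitrogen. The two breaking bonds divide the ring into two fragments, C6 with O4 and C5 with C8. O4-C6 rises to a double bond, which gives the parent ketene `C=C=O`. C5-C8 rises to a double bond, which gives `C[C:5](=[C:8]=O)c1ccccn1`, a ketene with the methyl group and the pyridine ring on C5, whose stereocentre is gone.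

The zero of every barrier is the reactant at its lowest located minimum; one level serves throughout, B3LYP-D3(BJ)/def2-SVP, and the energies are electronic; no structure was relaxed in a solvent model: each such model acts on the gas-phase geometries as they are.

For this step the calculation gives a barrier of 48.2 kcal/mol in the gas phase and of 46.3 kcal/mol in a conductor-like polarizable continuum model of toluene: the change of medium shifts the barrier by -1.9 kcal/mol.

Taking the 55 counted steps of the class together, the shifts centre on a median of -2.5 kcal/mol, with eight of ten inside -3.6 kcal/mol to -1.5 kcal/mol; this step belongs to those counted and lies within that span.

For a further step that belongs to this class, take 2.5 kcal/mol off its barrier in the gas phase to estimate the one in the conductor-like model of toluene, plus or minus 1.1 kcal/mol, the farthest that the span runs from its median; no error of a continuum model is in that margin, only the spread of the shift.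

For the step at hand, 48.2 kcal/mol less 2.5 kcal/mol gives 45.7 kcal/mol, and the calculation in the conductor-like model of toluene has 46.3 kcal/mol; the gap, 0.6 kcal/mol, lies inside the margin; had nothing been taken off, 1.9 kcal/mol would lie between the two.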